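In `O=[C:7]1[CH:2]=[C:4](C(F)(F)F)[C@@H:1]1c1ccoc1>>O=[C:7]=[CH:2]/[C:4](C(F)(F)F)=[CH:1]\c1ccoc1` one bond has to be broken, C7-C1, and none has to be made between atoms that were unjoined. The remaining changes fall on bonds that persist. C7-C2 rises to a double bond, C4-C1 rises to a double bond, and C2-C4 drops to a single bond.

The left-hand structure makes these changes easy to place. C7, C2, C4 and C1 form a four-membered ring, and all four ring bonds stand on this list. C7 is the carbonyl carbon. C2 carries a hydrogen and is joined to C4 by the ring double bond. C4 bears the trifluoromethyl group. C1 bears a hydrogen and the furan ring, and it is the one stereocentre of the molecule.

The right-hand structure is an open chain running from the oxygen through C7, C2 and C4 to C1. There C7 is doubly bonded to both the oxygen and C2, and C1 has become an alkene carbon. The trifluoromethyl group, the furan ring and the carbon-oxygen double bond are drawn alike on both sides.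

As drawn, from left to right, this step is an electrocyclic ring opening of a cyclobutenone to a vinylketene.

The structures leave several questions open. How high is the barrier to this change? Where does the transition state lie within the stretch of the path in which the bonds change? Do the bonds change in a single stage or in more than one? And which end of the path lies lower in energy?

Following the path requires two conventions. Unless something else is named, an energy here is an electronic energy at B3LYP-D3(BJ)/def2-SVP in the gas phase, and a barrier is counted from the minimum at the reactant end of the path. Charges are IAO charges and bond orders are Wiberg bond orders in the IAO basis.

The atoms to watch are C7 and C1, the two ends of the bond that has to break. 27% into the stretch of the path in which the bonds change, the electronic energy at B3LYP-D3(BJ)/def2-SVP in the gas phase stands at 19.9 kcal/mol above the minimum at the reactant end of the path; C7-C1 is 1.90 Å long (bond order 0.65).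

The next place to look is the saddle point, and the opening question is its position. The transition state comes at 50% of the stretch of the path in which the bonds change. And where does C7-C1 reach the midpoint of its change? C7-C1 reaches half of its change at 45% of that stretch. Judged by how far the bond changes have come, the transition state is central.

How high does that saddle point stand? The step has a 25.7 kcal/mol barrier in electronic energy above the minimum at the reactant end of the path at B3LYP-D3(BJ)/def2-SVP in the gas phase. Beside it stands a 29.7 kcal/mol barrier in electronic energy above the minimum at the reactant end of the path at ωB97M-V/def2-TZVP//B3LYP-D3(BJ)/def2-SVP in the gas phase.

Does the change of the bonds divide into separate stages? Along the path the bonds change in one stage.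

The remaining place to look is the closing edge of the stretch, with the same two atoms, C7 and C1, in view. 100% into the stretch of the path in which the bonds change, the electronic energy at B3LYP-D3(BJ)/def2-SVP in the gas phase stands at 10.5 kcal/mol above the minimum at the reactant end of the path; C7-C1 is 2.56 Å long (bond order 0.09). At 100% of that stretch the path is not yet at its end: the energy there lies 20.1 kcal/mol above the minimum at the product end of the path. The calculation gives a reaction energy of -9.6 kcal/mol in electronic energy between the minima at the two ends of the path at B3LYP-D3(BJ)/def2-SVP in the gas phase.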